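The question is how high the barrier of the step `C[NH:8][CH:9](N)[CH2:3]C[C:7](O)=[CH2:4]>>C/[N:8]=[CH:9]\N.O[C:7]1([CH3:4])C[CH2:3]1` lies and what its transition state looks like.

On seeing the structures, the forecaster thought of a concerted fragmentation of an open chain into two closed-shell fragments. In the drawn reactant, N8 bears H8 and a methyl group. C9 bears N8, an amino group, one hydrogen and C3. From C3 a single methylene carbon leads on to C7, which bears a hydroxyl group and a double bond to C4. Two bonds form and two break: C4-H8 forms, C7-C3 closes, H8-N8 breaks and C3-C9 breaks. The double bond C7-C4 drops to a single bond, and C9-N8 rises to a double bond. C7, C3 and the methylene carbon between them make up a three-membered ring, and C4 ends as a methyl group on C7. The amino group stays on C9 in the other product.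

The forecaster reasoned that the side around C9 would gain conjugation between two nitrogens and a double bond. The forecaster argued that the hydroxyl group on C7 and the amino group on C9 should stabilise a developing charge separation. It expected these gains to be partial. The forecaster reasoned that the price would lie in breaking a strong carbon-carbon bond and in forming a three-membered ring in the same motion. From this balance the forecaster guessed a figure for the barrier. The forecaster argued that bond breaking and ring closing would have to be advanced before the products became downhill, and that the proton transfer to carbon would be demanding. The forecaster expected a central transition state. It expected C7-C3 to be still long and H8-N8 to be stretched but intact. It guessed a length for each of the two.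

Now to the calculation, where the reacting atoms form a ring of six atoms at the transition state. For the nitrogen-hydrogen bond it has an H8-N8 distance of 1.02 Å at the reactant end of the path and an H8-N8 distance of 1.31 Å at the transition state. The forecast of 1.30 Å for H8-N8 is 0.01 Å shorter than the calculated value and counts as a hit. On the ring side, the optimised structure has a C7-C3 distance of 2.13 Å, against a C7-C3 distance of 1.50 Å at the product end of the path. The blind forecast of 2.15 Å for C7-C3 at the transition state is 0.02 Å longer than the calculated value and counts as a hit. The hydrogen meets C4 with a C4-H8 distance of 1.37 Å, next to a C4-H8 distance of 1.10 Å at the product end of the path. Between C3 and C9 the chain has a C3-C9 distance of 1.54 Å at the reactant end of the path and a C3-C9 distance of 2.43 Å at the transition state.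

How far has each bond come? For this question, by bond order is meant the Wiberg bond order in the IAO basis, by charge the IAO charge, at B3LYP-D3(BJ)/def2-SVP. Of the two bonds that form, the bond order of C7-C3 at the transition state, 0.36, is smaller than that of C4-H8, 0.45. Of the two that break, the bond order of C3-C9 at the transition state, 0.29, is smaller than that of H8-N8, 0.44. The two remaining bonds stand at C9-N8 with a bond order of 1.45 at the transition state and C7-C4 with a bond order of 1.29. C4-H8 has made 47% of its change in bond order, and C7-C3 has made 37% of its change in bond order. H8-N8 has made 51% of its change in bond order, while C3-C9 has made 71% of its change in bond order. C3-C9 is further along than C7-C3 at the transition state, and H8-N8 and C4-H8 are about equally far along at the transition state. The four forming and breaking bonds have made 51% of their change in bond order on average at the transition state, with a synchronicity of 0.88 at the transition state. Along the path the bonds change in one stage. The blind forecast that the transition state would be central holds: the saddle point is central.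

Next come the charges on two of the carbons that take on new partners. C3 carries a charge of -0.25 e on C3 at the reactant end of the path and a charge of -0.47 e on C3 at the transition state. C4 carries a charge of -0.39 e on C4 at the reactant end of the path and a charge of -0.48 e on C4 at the transition state.

What remains is the energy of the step. Unless something else is named, an energy here is an electronic energy at ωB97M-V/def2-TZVP on geometries from B3LYP-D3(BJ)/def2-SVP in the gas phase, and a barrier is counted from the minimum at the reactant end of the path. The overall change comes with a reaction energy of 11.9 kcal/mol in electronic energy between the minima at the two ends of the path at ωB97M-V/def2-TZVP//B3LYP-D3(BJ)/def2-SVP in the gas phase. For the climb to the transition state, the calculation arrives at a barrier in electronic energy above the minimum at the reactant end of the path at ωB97M-V/def2-TZVP//B3LYP-D3(BJ)/def2-SVP in the gas phase that comes to 79.7 kcal/mol. The blind forecast of 52.0 kcal/mol for the barrier in electronic energy above the minimum at the reactant end of the path at ωB97M-V/def2-TZVP//B3LYP-D3(BJ)/def2-SVP in the gas phase lies 27.7 kcal/mol under the calculated value.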